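`CO[B:2](OC)[CH2:5][CH:9]=[CH2:1].C1C[C:8](=[O:6])C1`

Boron B2 carries two methoxy groups and an allyl chain, bound through C5; C9 is the middle carbon of that chain and C1 its terminal alkene carbon. On the other partner, C8 is the carbonyl carbon of a four-membered ring and O6 is its oxygen. The step as drawn is `CO[B:2](OC)[CH2:5][CH:9]=[CH2:1].C1C[C:8](=[O:6])C1>>CO[B:2](OC)[O:6][C:8]1([CH2:1][CH:9]=[CH2:5])CCC1`.

As drawn, from left to right, this step is an allylboration of a ketone with two like groups, in which the allyl group passes to the carbonyl carbon over a ring of six as boron passes to oxygen, giving a boron alkoxide.

Which bonds must change? C1-C8 and B2-O6 form, and C5-B2 breaks. C9-C5 rises to a double bond, C1-C9 drops to a single bond and O6-C8 drops to a single bond.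

What should decide the height of the barrier? The forecaster reasoned that the two methoxy groups would dampen the Lewis acidity of boron and raise the barrier. It reasoned that the small ring of the ketone would make C8 an eager partner and lower the barrier. The forecaster judged that these two effects would balance.

In what order should the bonds move? B2-O6 should change before C5-B2. The forecaster argued that boron would let go of C5 only once the new bonds had compensated it.

Where should the saddle point lie? The forecaster pictured C1-C8 partly made and the allyl chain still on boron there. It concluded that the transition state would be central. The whole motion should run in a single stage, with no intermediate.

Throughout, energies are given in electronic energy at B3LYP-D3(BJ)/def2-SVP in the gas phase, unless something else is named, and a barrier is counted from the complex of the two partners. From here on, the bond orders are of Wiberg's kind, in the IAO basis and the charges are IAO charges.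

How far apart are B2 and O6, and C1 and C8, as the path enters its stretch of bond change? 1% into the stretch of the path in which the bonds change, the electronic energy at B3LYP-D3(BJ)/def2-SVP in the gas phase stands at 3.7 kcal/mol above the complex of the two partners; C1-C8 is 3.05 Å long (bond order 0.01), B2-O6 is 2.18 Å long (0.17), C5-B2 is 1.61 Å long (0.91).

In how many stages does the path run? The blind forecast that the path would run in one stage holds: the path has a single stage.

Where does the transition state lie? The transition state lies at 52% of the stretch of the path in which the bonds change. The blind forecast that the transition state would be central does not hold: the three forming and breaking bonds have made 38% of their change in bond order at the transition state, on average: by that measure (under 40% early, over 60% late) it is early; where it lies on the way, in per cent of the stretch, is another measure. In the calculation, the six atoms B2, O6, C8, C1, C9 and C5 form a ring with a chair shape at the transition state.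

What is the height of the saddle point? The calculation gives a barrier in electronic energy above the complex of the two partners at ωB97M-V/def2-TZVP//B3LYP-D3(BJ)/def2-SVP in the gas phase that comes to 16.9 kcal/mol. Beside it stands a barrier in electronic energy above the complex of the two partners at B3LYP-D3(BJ)/def2-SVP in the gas phase that comes to 14.0 kcal/mol. The blind forecast of 16.0 kcal/mol for the barrier in electronic energy above the complex of the two partners at B3LYP-D3(BJ)/def2-SVP in the gas phase came out 2.0 kcal/mol too high, which counts as a hit.

Do B2-O6 and C5-B2 change together or one after the other? The blind forecast that B2-O6 would change before C5-B2 along the path holds: along the path C5-B2 lags behind B2-O6. B2-O6 is half changed at 44% of the stretch of the path in which the bonds change, and C5-B2 is half changed at 66% of that stretch. At the transition state, B2-O6 is further along than C1-C8.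

What has become of C5-B2 beyond the saddle point? 74% into the stretch of the path in which the bonds change, the electronic energy at B3LYP-D3(BJ)/def2-SVP in the gas phase stands at 1.6 kcal/mol above the complex of the two partners; C1-C8 is 1.81 Å long (bond order 0.76), B2-O6 is 1.45 Å long (0.90), C5-B2 is 1.95 Å long (0.36).

The point at 74% of that stretch is not the path's end: its energy stands 32.5 kcal/mol above the minimum at the product end of the path. The step has a reaction energy in electronic energy between the minima at the two ends of the path at B3LYP-D3(BJ)/def2-SVP in the gas phase that comes to -30.9 kcal/mol.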